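On seeing the structures, the forecaster thought of a formyl group that would swap partners while carbon dioxide is expelled. The reactant is `O=[CH:7][O:5][C:3](=O)[CH:1]=O`, a chain in which O5 joins the formyl carbon C7 to the carbonyl carbon C3, and C3 carries the aldehyde carbon C1. The products are `O=[C:3]=[O:5]` and `O=[CH:7][CH:1]=O`. Reading one side against the other, C7-O5 breaks, C3-C1 breaks, and C7-C1 forms. The four atoms C7, O5, C3 and C1 make up the ring of the transition state.

The forecaster reasoned that a ring of four reacting atoms would be an awkward arrangement, so the barrier should be high despite the stable small molecule that is released. It reasoned that the oxygen on C1 could take up electron density as C3 departs, and that C7 should welcome a carbon made nucleophilic in this manner. The forecaster judged that this help would soften the cost of the four-membered ring and would not remove it. For the geometry, the forecaster expected the new carbon-carbon bond to be long and only partly made. The forecaster expected the bond from the formyl carbon to the anhydride oxygen to be stretched but not severed. The forecaster thought that the energy released would pull the saddle point toward the reactant side, while the need to build a carbon-carbon bond would keep it near the middle. The forecaster concluded that bond making and bond breaking would both be about equally advanced, giving a central transition state.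

Bond orders (Wiberg, IAO basis) and IAO charges are ours, at B3LYP-D3(BJ)/def2-SVP on the geometries of the RGD1 data set. The saddle point and the energies are that set's own: electronic energies at B3LYP-D3/TZVP in the gas phase, each side as the set optimised it, each molecule on its own. The set assigned the saddle point to this reaction with a trained classifier, and it reports no path followed from it at a DFT level.

With that said, the geometry comes up for inspection. In the four-membered ring the calculation gives 2.06 Å for C7-C1 and 1.90 Å for C3-C1 and 1.87 Å for C7-O5 at the transition state. The bond orders there tell how much bonding is present in each contact: the calculation finds a C7-C1 bond order of 0.31, a C3-C1 bond order of 0.44 and a C7-O5 bond order of 0.35. The fourth side of the ring, which goes into the carbon dioxide, shows a C3-O5 bond order of 1.45. The charges on the two carbons that join are given as C1 with a charge of 0.12 e and C7 with a charge of 0.32 e. On each bond's share of its change: C7-C1 stands at 33% of its change in bond order, and C3-C1 stands at 53% of its change in bond order. Likewise, C7-O5 stands at 65% of its change in bond order. Bond breaking thus runs ahead of bond making, whereas the forecaster had expected the two to be about equally advanced. Over the set, the three forming and breaking bonds have made 50% of their change in bond order on average.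

Now the energies. For the climb the calculation gives a barrier above the reactant that comes to 53.2 kcal/mol. Between the two sides it gives a reaction energy of -13.4 kcal/mol. For the back reaction it gives a reverse barrier of 66.6 kcal/mol above the separate products.

That leaves the four items to be checked one by one. On the height of the climb: the blind forecast of 50.0 kcal/mol for the barrier came out 3.2 kcal/mol too low. On the new carbon-carbon contact: the blind forecast of 2.00 Å for C7-C1 at the transition state came out 0.06 Å too short, which counts as a hit. On the bond from the formyl carbon to oxygen: the forecast of 1.80 Å for C7-O5 came out 0.07 Å too short, which counts as a hit. On the position of the saddle point: the blind forecast that the transition state would be central holds: this is a central transition state.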